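What does it do to this elimination when the trifluoromethyl group on the side chain is replaced by a cyanomethyl group?

Let us begin with the drawing of the trifluoromethyl member, `CC[C:4](CC(F)(F)F)([CH2:1]C)[S@@:5](C)=[O:7]>>CC/[C:4](CC(F)(F)F)=[CH:1]/C.C[S:5][OH:7]`. C4 carries the sulfur S5, an ethyl group, C1 with its methyl group and H1, and a methylene that bears the trifluoromethyl group. S5 carries a methyl group and the oxygen O7. Now look at the cyanomethyl member, `CC[C:4]([CH2:1]C)(CCC#N)[S@@:5](C)=[O:7]`. Its reacting core is drawn alike, and that methylene bears the cyanomethyl group. The change sits one carbon away from C4, on a methylene that gains and loses no bond. In the reaction, H1-O7 forms, H1-C1 and C4-S5 break, C1-C4 rises to a double bond, and S5-O7 drops to a single bond. The products are the alkene `C/C=C(/CC)CC(F)(F)F` and `CSO`.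

The forecaster reasoned that C4 should acquire some positive character as sulfur takes the electron pair of C4-S5. The forecaster expected electron-withdrawing groups near C4 to raise the barrier, and expected that pull to fade quickly with distance. The trifluoromethyl group would pull through one intervening carbon, while the cyano group would pull through two. The forecaster concluded that the trifluoromethyl member should have the higher barrier and the cyanomethyl member the lower one. The forecaster also expected a definite gap, passed on through saturated carbons.

Here the level is ωB97M-V/def2-TZVP//B3LYP-D3(BJ)/def2-SVP in the gas phase, energies are told in electronic energy and a barrier is measured from the reactant at its lowest located minimum, save where something else is named. On the ordering of the two members, the blind forecast that the cyanomethyl member would have the lower barrier does not hold: the barrier in electronic energy above the reactant at its lowest located minimum at ωB97M-V/def2-TZVP//B3LYP-D3(BJ)/def2-SVP in the gas phase for the cyanomethyl member, 34.6 kcal/mol, is higher than that for the trifluoromethyl member, 33.0 kcal/mol. The blind forecast of 1.5 kcal/mol for the gap by which the cyanomethyl member would lie below the other, both barriers taken in electronic energy above the reactant at its lowest located minimum at ωB97M-V/def2-TZVP//B3LYP-D3(BJ)/def2-SVP in the gas phase, came out 3.1 kcal/mol too large. Set side by side, the barrier in electronic energy above the reactant at its lowest located minimum at ωB97M-V/def2-TZVP//B3LYP-D3(BJ)/def2-SVP in the gas phase of the cyanomethyl member lies 1.6 kcal/mol above that of the trifluoromethyl member.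

Now the transition states. Bond orders are Wiberg bond orders in the IAO basis, at B3LYP-D3(BJ)/def2-SVP. The two members are about the same in the mean share of their change in bond order that the three forming and breaking bonds have made, the share of its change in bond order that H1-O7 has made, the share of its change in bond order that H1-C1 has made, the share of its change in bond order that C4-S5 has made and the synchronicity, all at the transition state. Turning to the hydrogen in transit, H1-C1 and H1-O7 are about equally far along at the transition state of the trifluoromethyl member. In the other member the picture reads this way: at the transition state of the cyanomethyl member, H1-C1 and H1-O7 are about equally far along. Along the path, the transition state is central in both members.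

Where the step ends, the reaction energy in electronic energy between the separate, relaxed molecules of the two sides at ωB97M-V/def2-TZVP//B3LYP-D3(BJ)/def2-SVP in the gas phase for the cyanomethyl member, 15.9 kcal/mol, is higher than that for the trifluoromethyl member, 12.7 kcal/mol. One last look at the barriers: the barrier in electronic energy above the reactant at its lowest located minimum at B3LYP-D3(BJ)/def2-SVP in the gas phase for the trifluoromethyl member, 21.5 kcal/mol, and that for the cyanomethyl member, 21.9 kcal/mol, are about the same.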